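`C1C[N:9](C)[C@@H]1COc1cncc(C#Cc2ccccc2)c1.c1cc(ccc1F)[CH2:7][Br:5]`

How much of the new bond to C7 and how much of the old one are present at the transition state, and what barrier does that structure carry? The reaction as drawn is `C1C[N:9](C)[C@@H]1COc1cncc(C#Cc2ccccc2)c1.c1cc(ccc1F)[CH2:7][Br:5]>>C[N@@+:9]1([CH2:7]c2ccc(F)cc2)CC[C@H]1COc1cncc(C#Cc2ccccc2)c1.[Br-:5]`. The change drawn is an SN2 attack on an alkyl halide by a tertiary amine.

The substrate holds a four-membered ring with one nitrogen in it. That nitrogen is N9: it is bonded to a methyl group and to two ring carbons, and one of these carbons carries a methyleneoxy link to a pyridine ring bearing a phenylethynyl group. In the fluorobenzyl bromide, C7 is a methylene carbon bonded to Br5 and to a fluorophenyl ring. The bond N9-C7 forms and the bond C7-Br5 breaks. In the product, N9 bears four carbon substituents and a formal positive charge, and Br5 is a bromide ion.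

Where do the two bonds stand at the transition state? For comparison, the calculation finds C7-Br5 of length 1.97 Å at the reactant end and N9-C7 at 1.51 Å at the path's product end. The optimised structure places the two bonds at 2.04 Å for N9-C7 and 2.49 Å for C7-Br5 at the transition state. How much bonding does each length carry? For that question, GFN2-xTB yielded both the charges and the Wiberg bond orders. The computed structure carries an N9-C7 bond order of 0.29 at the transition state and a C7-Br5 bond order of 0.52. Which partner gives electrons? The substrate has given up charge at the transition state, and the fluorobenzyl bromide has taken up charge at the transition state.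

What is the barrier?

A neural network potential named OrbMol v2 provided the energies and geometries. In what comes next, barriers count from the isolated molecules, as gas-phase free energy (low modes treated after Grimme, at 298 K and 1 atm), except where stated. The calculation gives this step a 32.6 kcal/mol barrier. The path began from a single starting conformer. The potential was fitted to ωB97M-V/def2-TZVPD.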